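We write up `[H]/N=[CH:9]\[CH2:12]/[C:2](=N/[H])[O:8]C>>N=[C:2]=[CH2:12].[H]/N=[CH:9]\[O:8]C` as the first reaction and `C[CH2:6][O:3][CH2:4][CH:13]1CC1>>C[CH:6]=[O:3].C1C[C:13]1=[CH2:4].[H][H]` as the second reaction. Let us begin with the named atoms of the first reaction, walking along the left side of its arrow. That side holds one open chain. C9 is a carbon with one hydrogen, and it carries a double bond to a nitrogen that bears a hydrogen of its own. C12 is a methylene group, the link in the middle of the chain, bonded to C9 on one side and to C2 on the other. C2 bears no hydrogen: it has a double bond to another nitrogen, again with a hydrogen on it, and a single bond to O8. O8 is the oxygen of a methoxy group, bonded to C2 and to a methyl carbon that carries no label.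

Now the named atoms of the second reaction, and here too the left side is one molecule, an ether with a ring at one end. C6 is the methylene carbon of an ethyl group, bonded to a methyl group, to O3 and to two hydrogens, and H6 is one of these two. O3 is the ether oxygen, with C6 on one side and C4 on the other. C4 is a methylene group too, and it links O3 to the ring. C13 is the ring carbon that carries C4, and its one hydrogen is H13. Two unlabelled methylene groups sit in the ring with C13, so the ring has three members.

With the atoms named, we can follow the first reaction. The atom to watch is the oxygen. O8 moves from C2 to C9: C2-O8 breaks and C9-O8 forms. The chain is also cut: C12-C9 breaks. C12-C2 rises to a double bond. That makes two bonds that break, one that forms and one that changes its order, all in the same step. The reacting atoms are C2, C12, C9 and O8, and at the saddle point they form a ring of four atoms. Two molecules stand on the right of the arrow. One is `[CH2:12]=[C:2]=N`, a chain of three heavy atoms in which C2 has a double bond on each side, to C12 and to its nitrogen. The other is `[H]/N=[CH:9]\[O:8]C`: C9 keeps its hydrogen and its double bond to nitrogen, and it now carries the methoxy group through O8. Every hydrogen of the starting chain ends on the atom that held it at the start.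

The second reaction asks us to follow hydrogens as well as heavy atoms. H6 comes off C6 and H13 comes off C13: C6-H6 breaks, C13-H13 breaks and H6-H13 forms. The ether link is cut on one side of the oxygen, where O3-C4 breaks. C6-O3 rises to a double bond, and C4-C13 rises to a double bond. That makes three bonds that break, one that forms and two that change their order, again in the same step. Walking from H6 to H13, on to C13, C4, O3 and C6 and back to H6 takes in the reacting atoms, and at the saddle point they form a ring of six atoms. Three molecules stand on the right of this arrow. One is `C[CH:6]=[O:3]`, acetaldehyde, with C6 holding its methyl group, its remaining hydrogen and a double bond to O3. Another is `[CH2:4]=[C:13]1CC1`, where the ring is intact and C13 has a double bond out of the ring to C4. The third is `[H][H]`, a molecule of dihydrogen made of H6 and H13.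

Now we read the two side by side. Each drawing starts from a single molecule and ends with several. Each starting molecule has seven heavy atoms and one oxygen, and in each a carbon-oxygen single bond is lost. From there they part. The first reaction has two nitrogens, and the second has none. In the first reaction the oxygen stays singly bonded to carbon and finds a new carbon partner, while in the second reaction it ends with a double bond to the carbon it already held. The first reaction cuts a carbon-carbon bond, and the second reaction leaves every carbon-carbon link in place. The new bond of the first reaction joins carbon to oxygen, and the new bond of the second reaction joins hydrogen to hydrogen. Looking along the changing bonds of both, one or more of the bonds that form or break in the second reaction end at a hydrogen atom, in the first reaction none does; both start from one molecule and end as more than one; the two are paired because their electronic barriers lie within 5.0 kcal/mol, their heavy atoms within three, they share no molecule and are not of one class.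

The level is ωB97M-V/def2-TZVP on geometries from B3LYP-D3(BJ)/def2-SVP in the gas phase throughout; each barrier is counted from the minimum at the reactant end of the path. Zero-point and thermal terms come from a frequency calculation at B3LYP-D3(BJ)/def2-SVP, at 298.15 K. We take the chain whose methoxy oxygen changes carbon, and then the ether that comes apart into three molecules. From electronic energy to free energy, the first reaction's barrier in kcal/mol reads 85.1 (electronic energy), 80.8 (zero-point energy added), 81.1 (enthalpy), 81.0 (free energy, harmonic, 1 atm), 80.8 (free energy, low modes after Grimme, 1 M). The barrier of the second reaction, kind by kind, in kcal/mol: 87.9 (electronic energy), 79.7 (with zero-point energy), 80.0 (enthalpy), 79.9 (free energy, harmonic, 1 atm), 79.6 (free energy, low modes after Grimme, 1 M).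

Both drawings have a single molecule on the left of the arrow. Moving the standard state from 1 atm to 1 M leaves both free-energy barriers as they are: in each reaction one species goes in and one saddle point comes out. The low modes' treatment after Grimme moves the first reaction's barrier by about -0.2 and the second's by about -0.4 kcal/mol in the last step, apart from the standard state.

The second reaction's barrier is the higher by 2.8 kcal/mol in electronic energy and the lower by 1.2 kcal/mol in free energy (low modes after Grimme, 1 M): the two have changed places. Zero-point energy gives +3.9, the step to enthalpy 0.0, the step to free energy 0.0 and the last step +0.1 kcal/mol to the first reaction's barrier less the second's: in sum +4.0 kcal/mol, from -2.8 kcal/mol in electronic energy to +1.2 kcal/mol in free energy (low modes after Grimme, 1 M); a plus raises the first reaction's barrier against the second's. No other step moves the gap as far as zero-point energy does; among pairs of this kind (a hydrogen at the changing bonds in one reaction alone; both from one molecule to more than one) drawn as this one is, computed alike, in which one step leads at all, it is that step in 81 of every 100. Zero-point energy shifts the second reaction's barrier by -8.2 and the first reaction's by -4.3 kcal/mol; 3.9 kcal/mol lies between the two steps, and the lower one is the second reaction's.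

Back on the ether, C13-H13 sits at the ring carbon that carries the side chain. Above 2,500 cm-1 the first reaction has eight modes in the reactant and eight at the saddle point, the second twelve and ten; in both the first count equals the number of bonds to hydrogen atoms; the second reaction has two such modes fewer at its saddle point and two bonds to hydrogen that break, C13-H13 and C6-H6; the first reaction has none fewer and none that breaks. Both drawings carry bonds to hydrogen and everything else besides, and of the two zero-point steps the modes above 2,500 cm-1 give 0.0 in the first reaction and -8.7 kcal/mol in the second, 8.7 kcal/mol apart, the lower in the second reaction; all other modes together give -4.3 in the first and +0.5 kcal/mol in the second. In the pair on our board, with hydrogen atoms at the changing bonds of the second reaction alone, the zero-point step is the lower where a hydrogen is among the atoms whose bonds form or break, as in 82 of 100 pairs of this kind; here every pair of the kind is counted, whichever step leads, and only the two zero-point steps are compared. The modes above 2,500 cm-1 are the stretches of the bonds to hydrogen; in the second reaction the two bonds to hydrogen that break have no such stretch at the saddle point, and these stretches' zero-point energy comes off the barrier; all other modes together take back 4.8 kcal/mol of the 8.7 kcal/mol that the modes above 2,500 cm-1 put between the two zero-point steps.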